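Look at the step as drawn, and you can read a good deal straight off it: `O=[N+]([O-])[C:6](/[CH:4]=[CH:8]/COC[CH:9]=[CH2:5])=[CH2:1]>>O=[N+]([O-])[C:6]1=[CH:4][C@H:8]2COC[C@@H:9]2[CH2:5][CH2:1]1`. What sits on the reacting atoms? C6 carries the nitro group, is double-bonded to the methylene end C1 and is single-bonded to C4. C4 is double-bonded to C8. From C8 a tether runs through a methylene group, the ether oxygen and a second methylene group to C9, and C9 is double-bonded to the methylene end C5.

As drawn, from left to right, this step is an intramolecular Diels-Alder reaction.

Which bonds must form? Compare the two sides and you find two new bonds: C8-C9 forms and C1-C5 forms. C4-C6 rises to a double bond, while C8-C4, C6-C1 and C9-C5 each drop to a single bond. In the product, a six-membered ring carrying the nitro group is fused to a five-membered ring holding the oxygen.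

The saddle point and the minima on both sides were optimised at B3LYP-D3(BJ)/def2-SVP, and at the saddle point the ring fusion is trans. Every other level you will meet here is a single point on those structures. So you have two open questions. How high is the barrier, and how far does that number differ from level to level?

The level is B3LYP-D3(BJ)/def2-SVP in the gas phase, the energies are given in electronic energy and a barrier is counted from the reactant at its lowest located minimum, unless something else is named. To reach the saddle point, the molecule faces a barrier of 17.5 kcal/mol above the reactant at its lowest located minimum, in electronic energy at B3LYP-D3(BJ)/def2-SVP in the gas phase. Now go through the single points, one functional after another. The first of them shows a barrier of 21.1 kcal/mol above the reactant at its lowest located minimum, in electronic energy at B3LYP/6-31G(d)//B3LYP-D3(BJ)/def2-SVP in the gas phase. Keep that basis set, change the functional, and you have a barrier of 19.3 kcal/mol above the reactant at its lowest located minimum, in electronic energy at M06-2X/6-31G(d)//B3LYP-D3(BJ)/def2-SVP in the gas phase. The same functional on another basis set supplies a barrier of 21.3 kcal/mol above the reactant at its lowest located minimum, in electronic energy at M06-2X/def2-TZVP//B3LYP-D3(BJ)/def2-SVP in the gas phase. A further functional on that basis set comes to a barrier of 15.5 kcal/mol above the reactant at its lowest located minimum, in electronic energy at PBE0-D3(BJ)/def2-TZVP//B3LYP-D3(BJ)/def2-SVP in the gas phase. The round closes with a barrier of 21.5 kcal/mol above the reactant at its lowest located minimum, in electronic energy at ωB97X-D/6-311+G(d,p)//B3LYP-D3(BJ)/def2-SVP in the gas phase.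

And the product end of the path? The structures' own level assigns a -37.9 kcal/mol reaction energy between the reactant and the product, each at its lowest located minimum, in electronic energy at B3LYP-D3(BJ)/def2-SVP in the gas phase. Take the single points in the same order, and you begin with a -35.7 kcal/mol reaction energy between the reactant and the product, each at its lowest located minimum, in electronic energy at B3LYP/6-31G(d)//B3LYP-D3(BJ)/def2-SVP in the gas phase. Next stands a -43.6 kcal/mol reaction energy between the reactant and the product, each at its lowest located minimum, in electronic energy at M06-2X/6-31G(d)//B3LYP-D3(BJ)/def2-SVP in the gas phase. After it you have a -38.4 kcal/mol reaction energy between the reactant and the product, each at its lowest located minimum, in electronic energy at M06-2X/def2-TZVP//B3LYP-D3(BJ)/def2-SVP in the gas phase. The fourth single point returns a -45.4 kcal/mol reaction energy between the reactant and the product, each at its lowest located minimum, in electronic energy at PBE0-D3(BJ)/def2-TZVP//B3LYP-D3(BJ)/def2-SVP in the gas phase. The fifth gives a -42.5 kcal/mol reaction energy between the reactant and the product, each at its lowest located minimum, in electronic energy at ωB97X-D/6-311+G(d,p)//B3LYP-D3(BJ)/def2-SVP in the gas phase.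

Now back to the barrier. What separates each single point from the geometry's own level? Take them in the order you already know. Going from B3LYP-D3(BJ)/def2-SVP to B3LYP/6-31G(d)//B3LYP-D3(BJ)/def2-SVP, in electronic energy in the gas phase, raises the barrier, counted from the reactant at its lowest located minimum, by 3.6 kcal/mol. On to the second functional, with its two basis sets in turn. Going from B3LYP-D3(BJ)/def2-SVP to M06-2X/6-31G(d)//B3LYP-D3(BJ)/def2-SVP, in electronic energy in the gas phase, raises the barrier, counted from the reactant at its lowest located minimum, by 1.8 kcal/mol. Going from B3LYP-D3(BJ)/def2-SVP to M06-2X/def2-TZVP//B3LYP-D3(BJ)/def2-SVP, in electronic energy in the gas phase, raises the barrier, counted from the reactant at its lowest located minimum, by 3.8 kcal/mol. Two levels remain, and here is the first of them. Going from B3LYP-D3(BJ)/def2-SVP to PBE0-D3(BJ)/def2-TZVP//B3LYP-D3(BJ)/def2-SVP, in electronic energy in the gas phase, lowers the barrier, counted from the reactant at its lowest located minimum, by 2.0 kcal/mol. That leaves one. Going from B3LYP-D3(BJ)/def2-SVP to ωB97X-D/6-311+G(d,p)//B3LYP-D3(BJ)/def2-SVP, in electronic energy in the gas phase, raises the barrier, counted from the reactant at its lowest located minimum, by 4.0 kcal/mol.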